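Four bonds change in `O=[CH:5][O:4]N[C:3](=O)[NH2:1]>>O=[C:3]1N[O:4]1.O=[CH:5][NH2:1]`: N1-C5 and C3-O4 form, while C5-O4 and C3-N1 break. Which other reactions change the same four bonds, and what can they tell about this one ahead of a calculation of its own?

Start with the drawings. The reactant `[NH2:1][C:3](=O)N[O:4][CH:5]=O` is a single chain. The amino nitrogen N1 sits on the carbonyl carbon C3, C3 carries a second nitrogen, that nitrogen carries O4, and O4 holds the formyl carbon C5. On the product side C5 has gone over to N1, which gives `[NH2:1][CH:5]=O`. What is left closes on itself, so C3, its nitrogen and O4 make up the three-membered ring of `O=[C:3]1N[O:4]1`. N1, C5, O4 and C3 are the reacting atoms, and at the transition state they form a ring of four atoms. It amounts to a swap of partners between the two carbons.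

What do the reactions with these bond changes share?

What makes these reactions one class: N1-C5 and C3-O4 form, and C5-O4 and C3-N1 break; one reactant molecule; the RGD1 data set, computed anew at B3LYP-D3(BJ)/def2-SVP. Nothing else is shared by rule. The numbers of the class are counted over the 52 reactions of this class from the RGD1 data set that we have computed anew, each with a path of our own that joins its two ends.

A word on conventions comes next: energies are given in electronic energy at ωB97M-V/def2-TZVP//B3LYP-D3(BJ)/def2-SVP in the gas phase, unless something else is named, and a barrier is counted from the minimum at the reactant end of the path.

How close does such a collection come when it is asked about one of its own members? The test over the collection gives a mean absolute error of 4.8 kcal/mol for the card's own estimate of the barrier in electronic energy (the median of the other members), each member left out in turn. Counted another way, for 31% of the members the left-out estimate lies within two kcal/mol of the calculated barrier.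

How high do these swaps sit? The anchor is a median barrier of the class of 80.5 kcal/mol in electronic energy above the minimum at the reactant end of the path. That figure is a median, and it is not this reaction's barrier.

What does it say for the chain drawn above? Here the class card's estimate of 80.6 kcal/mol for the barrier in electronic energy above the minimum at the reactant end of the path at ωB97M-V/def2-TZVP//B3LYP-D3(BJ)/def2-SVP in the gas phase, made without this reaction, came out 11.8 kcal/mol too high.

That estimate is a reading from neighbours. The calculation on this molecule itself finds a barrier of 68.8 kcal/mol in electronic energy above the minimum at the reactant end of the path at ωB97M-V/def2-TZVP//B3LYP-D3(BJ)/def2-SVP in the gas phase. For the two ends of the path it returns a reaction energy of 36.9 kcal/mol in electronic energy between the minima at the two ends of the path at ωB97M-V/def2-TZVP//B3LYP-D3(BJ)/def2-SVP in the gas phase.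

Now the geometry of the four-atom ring. How widely do the lengths spread over the class? For the new bond to nitrogen there is a median N1-C5 length of 1.69 Å at the transition states of the class, with a 90th-percentile N1-C5 length of 2.26 Å. The other new bond has a 90th-percentile C3-O4 length of 2.43 Å, and the bond from C3 to the departing nitrogen has a 10th-percentile C3-N1 length of 1.59 Å.

How do the length estimates do for this reaction? For the two forming bonds, the class card's estimate of 1.69 Å for N1-C5 at the transition state, made without this reaction, came out 0.16 Å too long, and the class card's estimate of 2.27 Å for C3-O4 at the transition state, made without this reaction, came out 0.57 Å too long. For the two breaking bonds, the class card's estimate of 2.32 Å for C5-O4 at the transition state, made without this reaction, came out 0.21 Å too long, and the class card's estimate of 1.68 Å for C3-N1 at the transition state, made without this reaction, came out 0.08 Å too long.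

The optimised saddle point itself has N1-C5 at 1.53 Å and C3-O4 at 1.70 Å and C5-O4 at 2.11 Å and C3-N1 at 1.60 Å at the transition state. O4 is the atom that changes carbon partners, and C5-O4 at the transition state, 2.11 Å, is longer than C3-O4, 1.70 Å.

How far has each bond come? For this question the bond orders are of Wiberg's kind, in the IAO basis, at B3LYP-D3(BJ)/def2-SVP. On the side of C5, at the transition state, N1-C5 is further along than C3-O4, and at the transition state, C3-N1 is less advanced than C5-O4. On the side of C3, at the transition state, C3-O4 and C3-N1 are about equally far along. As for where the top of the path lies between its two ends, the saddle point is central.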